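The 2-thienyl member: `[CH2:8]=[O+:1][O-:5].c1csc([CH:2]=[CH2:7])c1>>c1csc([CH:2]2[CH2:8][O:1][O:5][CH2:7]2)c1`. The 3-fluorophenyl member: `[CH2:8]=[O+:1][O-:5].Fc1cccc([CH:2]=[CH2:7])c1>>Fc1cccc([CH:2]2[CH2:8][O:1][O:5][CH2:7]2)c1`.

One class holds both reactions shown: taken from left to right as drawn, either one is a 1,3-dipolar cycloaddition of a carbonyl oxide to an alkene.

Both members share the left-hand partner, the carbonyl oxide `[CH2:8]=[O+:1][O-:5]`, a chain of C8, O1 and O5 with a positive formal charge on O1 and a negative one on O5. The other left-hand partner in each member is an alkene, `[CH2:7]=[CH:2]c1cccs1` in the 2-thienyl member and `[CH2:7]=[CH:2]c1cccc(F)c1` in the 3-fluorophenyl member, with C2 and C7 joined by a double bond and C7 a methylene end. The right-hand side of each reaction is one molecule, which holds a saturated five-membered ring of three carbon atoms and two adjacent oxygen atoms. Two bonds form in both reactions: C8-C2 and O5-C7. C8-O1 drops to a single bond, and C2-C7 drops to a single bond. The formal charges on O1 and O5 are gone from the right-hand side. The one group that is changed stands on C2, an atom whose bonds change, on both sides of each reaction. The 2-thienyl member carries a thiophene ring there, with sulfur bonded to the attachment carbon. The 3-fluorophenyl member carries a benzene ring, with fluorine two ring bonds from the attachment carbon.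

The level B3LYP-D3(BJ)/def2-SVP and electronic energy are common to the four reaction energies; one definition serves both members: right-hand side less left-hand side, taken between the separate, relaxed molecules of the two sides; reactants and products keep their gas-phase structures, and the solvent model is applied to these in a single-point calculation; lower means more negative or less positive, and a lower member is named only where the two differ by more than 1.0 kcal/mol. In the gas phase the reaction energy of the 2-thienyl member is -63.0 kcal/mol and that of the 3-fluorophenyl member -64.6 kcal/mol: the 3-fluorophenyl member is lower in reaction energy by 1.6 kcal/mol. Taken in a conductor-like polarizable continuum model of acetonitrile, the reaction energy is -58.6 kcal/mol in the 2-thienyl member's case and -60.0 kcal/mol in the 3-fluorophenyl member's: a difference of 1.4 kcal/mol, and the 3-fluorophenyl member lies lower. Run the 3-fluorophenyl member's reaction forwards and the 2-thienyl member's backwards, on paper: the energy of that exchange is the 3-fluorophenyl member's reaction energy less the 2-thienyl member's. The step from the gas phase to the conductor-like model of acetonitrile changes the reaction energy of the 2-thienyl member by +4.4 kcal/mol and that of the 3-fluorophenyl member by +4.6 kcal/mol; with its sign, the difference is -1.6 kcal/mol before and -1.4 kcal/mol after the change, 0.2 kcal/mol apart. In this class, where 196 pairs of 175 reactions are counted, the median shift of a reaction energy is 4.6 kcal/mol in size, the median change of a difference 0.6 kcal/mol; eight in ten differences change by 1.1 kcal/mol or less; a lower member is named in the gas phase in 136 pairs; in the conductor-like model of acetonitrile that member stays lower in 127, gives way in none, and the call is too close in 9; this pair is one of the pairs counted for the class. If a pair is a new one of this class, the difference in the gas phase is kept as the estimate in the conductor-like model of acetonitrile, with 1.1 kcal/mol either way covering eight cases out of ten; the lower member stays the lower in 127 of 136 pairs that can be ranked; for a single reaction energy the median shift is 4.6 kcal/mol: at least twice a difference's 0.6 kcal/mol; the counts compare one setting with the other and give no verdict on the continuum model. Held against that rule, this pair's difference changes by 0.2 kcal/mol, within the rule's 1.1 kcal/mol; the 3-fluorophenyl member stays the lower member, in the gas phase and in the conductor-like model of acetonitrile.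

How often such an estimate holds was counted on some computed cases of the class; for further cases it may hold less often.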